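`COC(=O)Oc1cc[c:6](-[c:7]2[n:5][o:9][c:2](=O)[o:1]2)o1`

Let us begin with what stands on the board. The reactant holds a five-membered ring, and a furan is joined to it by a single bond. C2 carries a carbonyl oxygen and sits between O1 and O9. O9 is bonded to N5, N5 is double-bonded to C7, and O1 closes the ring at C7. C7 carries the furan through C6, a carbon next to the furan oxygen. The other carbon next to that oxygen carries a methyl carbonate group.

Here is the step as drawn: `COC(=O)Oc1cc[c:6](-[c:7]2[n:5][o:9][c:2](=O)[o:1]2)o1>>COC(=O)Oc1cc[c:6]([N:5]=[C:7]=[O:1])o1.O=[C:2]=[O:9]`. The step drawn here, read from left to right, is a loss of carbon dioxide from a dioxazolone to an isocyanate (the Lossen type).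

Reading both sides, C6-N5 forms, while C6-C7, N5-O9 and C2-O1 break. C6 moves from C7 to N5, and C2 leaves with O9 as carbon dioxide.

The forecaster reasoned that N5-O9 would be the weakest link of the ring. It expected that bond to stretch first. The nitrogen would then become electron deficient, and C2-O1 would be pushed to break. The forecaster concluded that N5-O9 would change before C2-O1. The forecaster argued that the migration would ease the climb relative to a stepwise nitrene route. It reasoned that breaking two ring bonds would still carry its cost. The transition state should sit roughly midway, with the furyl shift barely started. The migration and the expulsion of carbon dioxide should come on the far side of it, so the path would run in two stages.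

Before the first energy we fix our terms: what follows is electronic energy at B3LYP-D3(BJ)/def2-SVP in the gas phase, with each barrier counted from the minimum at the reactant end of the path, wherever nothing else is named. The bond orders are of Wiberg's kind, in the IAO basis.

Where does the transition state lie? The transition state lies at 30% of the stretch of the path in which the bonds change. Look at C2-O1 and N5-O9 there: 30% into the stretch of the path in which the bonds change, the electronic energy at B3LYP-D3(BJ)/def2-SVP in the gas phase stands at 38.6 kcal/mol above the minimum at the reactant end of the path; C6-N5 is 2.07 Å long (bond order 0.23), C6-C7 is 1.49 Å long (0.90), N5-O9 is 1.95 Å long (0.35), C2-O1 is 1.96 Å long (0.30).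

The height of that point is our next question. The calculation gives a 42.3 kcal/mol barrier in electronic energy above the minimum at the reactant end of the path at ωB97M-V/def2-TZVP//B3LYP-D3(BJ)/def2-SVP in the gas phase. Beside it stands a 38.6 kcal/mol barrier in electronic energy above the minimum at the reactant end of the path at B3LYP-D3(BJ)/def2-SVP in the gas phase. The blind forecast of 32.0 kcal/mol for the barrier in electronic energy above the minimum at the reactant end of the path at B3LYP-D3(BJ)/def2-SVP in the gas phase was 6.6 kcal/mol too low. For the place of the saddle point on the way, the blind forecast that the transition state would be central holds: the four forming and breaking bonds have made 43% of their change in bond order at the transition state, on average: by that measure (under 40% early, over 60% late) it is central; where it lies on the way, in per cent of the stretch, is another measure.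

Do the two ring bonds part one after the other? The blind forecast that N5-O9 would change before C2-O1 along the path does not hold: along the path C2-O1 and N5-O9 change together. C2-O1 reaches half of its change at 20% of the stretch of the path in which the bonds change, and N5-O9 reaches half of its change at 24% of that stretch.

And at C6, which bond moves ahead? Along the path C6-N5 changes before C6-C7. C6-N5 reaches half of its change at 50% of the stretch of the path in which the bonds change, and C6-C7 reaches half of its change at 66% of that stretch. Against the ring bonds, along the path C6-N5 lags behind N5-O9, and along the path C6-N5 lags behind C2-O1.

The blind forecast that the path would run in two stages does not hold: the path runs in one stage.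

Then we turn to C6-C7 and C6-N5: 100% into the stretch of the path in which the bonds change, the electronic energy at B3LYP-D3(BJ)/def2-SVP in the gas phase stands at 20.2 kcal/mol below the minimum at the reactant end of the path; C6-N5 is 1.41 Å long (bond order 0.97), C6-C7 is 2.03 Å long (0.09), N5-O9 is 2.74 Å long (0.00), C2-O1 is 2.58 Å long (0.01).

The path goes on beyond the point at 100% of that stretch: the energy there is still 26.1 kcal/mol above the minimum at the product end of the path. Overall we have a -46.3 kcal/mol reaction energy in electronic energy between the minima at the two ends of the path at B3LYP-D3(BJ)/def2-SVP in the gas phase.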